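The forecaster could see the two structures, the bonds that change, the level and the medium. It could see no number of the calculation: no energy, no length, no bond order. What lay before it was this reaction: `[CH2:7]=[CH:9][CH:6]=[CH2:4].C/[N:2]=[CH:5]/C1CC1>>C[N:2]1[CH2:4][CH:6]=[CH:9][CH2:7][C@@H:5]1C1CC1`.

As drawn, from left to right, this step is a hetero-Diels-Alder reaction of a diene with a heterodienophile.

Partner A is `[CH2:7]=[CH:9][CH:6]=[CH2:4]`, which bears C4, C6, C7 and C9, and partner B is `C/[N:2]=[CH:5]/C1CC1`, which bears N2 and C5. Two bonds form, C7-C5 and C4-N2, and they close a six-membered ring with the methyl group on N2 and the cyclopropyl group on C5. C9-C6 rises to a double bond. C7-C9 drops to a single bond, C6-C4 drops to a single bond and C5-N2 drops to a single bond.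

How high should the barrier be, judged from these structures alone? The forecaster reasoned that partner B would be a poor dienophile. It thought partner A would be a modest diene. It expected the methyl group and the nitrogen lone pair to do little for the unoccupied orbital of partner B. It expected the cyclopropyl group to leave partner B no poorer in electrons. The forecaster inferred a figure for the barrier from these judgements.

Which forming bond should stay the longer? The forecaster reasoned that the diene end C7 would attack the electrophilic carbon C5. It expected the lone pair on N2 to repel the approaching end C4. It concluded that C4-N2 would stay the longer of the two forming bonds, and it guessed a length for each of them.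

Where on the path should the transition state lie? The forecaster judged the reaction exothermic but not strongly so. It concluded from this and from its barrier that the transition state would be central.

Now the calculation, beginning with the height of the barrier. Unless something else is named, barriers are counted from the separated molecules and given in electronic energy, in the gas phase, at ωB97M-V/def2-TZVP//B3LYP-D3(BJ)/def2-SVP. This step's numbers are for its endo transition state, which lies above the exo one. One figure is a 22.3 kcal/mol barrier in electronic energy above the separated molecules at B3LYP-D3(BJ)/def2-SVP in the gas phase. The calculation then arrives at a 28.2 kcal/mol barrier in electronic energy above the separated molecules at ωB97M-V/def2-TZVP//B3LYP-D3(BJ)/def2-SVP in the gas phase. The blind forecast of 27.0 kcal/mol for the barrier in electronic energy above the separated molecules at ωB97M-V/def2-TZVP//B3LYP-D3(BJ)/def2-SVP in the gas phase was 1.2 kcal/mol too low, which counts as a hit.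

And the product side of the step? The balance of the step is a reaction energy of -32.5 kcal/mol in electronic energy between the separate, relaxed molecules of the two sides at ωB97M-V/def2-TZVP//B3LYP-D3(BJ)/def2-SVP in the gas phase.

What does it cost to bring each partner into shape for the saddle point? The electronic distortion energy of partner B at B3LYP-D3(BJ)/def2-SVP in the gas phase, 10.6 kcal/mol, is smaller than that of partner A, 26.8 kcal/mol. Against that cost stands an electronic interaction energy of -15.2 kcal/mol between the two distorted partners at the transition state at B3LYP-D3(BJ)/def2-SVP in the gas phase.

What does the saddle point itself look like? It has a single imaginary frequency of 515i cm-1, and the path runs in one stage. Its geometry shows C7-C5 measuring 2.25 Å at the transition state. For this distance, the forecast of 2.20 Å for C7-C5 was 0.05 Å too short, which counts as a hit. The carbon-nitrogen contact appears as C4-N2 measuring 2.00 Å. The forecast of 2.40 Å for C4-N2 was 0.40 Å too long. The forecast that C4-N2 would stay the longer of the two forming bonds does not hold: it is the shorter. The path ends with C7-C5 measuring 1.54 Å at the product end of the path and C4-N2 measuring 1.46 Å.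

One question remains: where the transition state lies between the two ends. The bond orders are of Wiberg's kind, in the IAO basis and the charges are IAO charges, at B3LYP-D3(BJ)/def2-SVP. Among the forming bonds, the bond order of C4-N2 at the transition state, 0.47, is larger than that of C7-C5, 0.36. Within partner A the calculation finds C9-C6 with a bond order of 1.42 at the transition state, C7-C9 with a bond order of 1.47 and C6-C4 with a bond order of 1.42. The bond drawn double in partner B stands as C5-N2 with a bond order of 1.49. C7-C5 stands at 36% of its change in bond order, and C4-N2 stands at 46% of its change in bond order. On average the two forming bonds stand at 41% of their change in bond order. The blind forecast that the transition state would be central holds: the saddle point is central.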